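The bonds that have to break in `O=[C:7]1[CH2:3][C@@:9](c2cccnc2)(C(F)(F)F)[O:8]1>>O=[C:7]=[CH2:3].FC(F)(F)[C:9](c1cccnc1)=[O:8]` are C3-C9 and O8-C7, two edges of one ring that share no atom. The step drawn here, read from left to right, is a [2+2] cycloreversion of a beta-lactone to a ketene and a carbonyl compound. The reactant `O=[C:7]1[CH2:3][C@@:9](c2cccnc2)(C(F)(F)F)[O:8]1` is a four-membered cyclic ester. Its ring runs from the carbonyl carbon C7 to the methylene carbon C3, on to C9, then to the ring oxygen O8 and back to C7. C7 bears the exocyclic carbonyl oxygen, and C3 bears two hydrogens. C9 is the stereocentre of the drawing, with four different partners: C3, O8, a trifluoromethyl group and a pyridine ring, which is attached through the ring carbon meta to its nitrogen. Loss of the two bonds divides the ring atoms into two pairs, C3 with C7 and C9 with O8. The first pair belongs to the ketene `[CH2:3]=[C:7]=O`, where C3 is a methylene end and C7 is the central carbon, doubly bonded to C3 and to the carbonyl oxygen. C3-C7 rises to a double bond. The second pair belongs to the ketone `[O:8]=[C:9](c1cccnc1)C(F)(F)F`, where C9-O8 rises to a double bond. O8, bonded to two carbons in the reactant, is bonded to C9 alone in the ketone. C9 has three partners there: O8, the trifluoromethyl group and the pyridine ring. The ketone has no stereocentre. No pair of atoms that is unbonded in the reactant is bonded in either product. Electronic energies in the gas phase are used throughout; each reaction energy is taken between the separate, relaxed molecules of the two sides; both levels are run on one set of geometries, from B3LYP-D3(BJ)/def2-SVP. For this step the calculation gives a reaction energy of 25.8 kcal/mol at B3LYP/def2-SVP and of 31.2 kcal/mol at B3LYP-D3(BJ)/def2-SVP; the shift is +5.4 kcal/mol. For this class (167 counted steps), the shift has its median at +5.4 kcal/mol; +3.8 kcal/mol to +6.6 kcal/mol holds eight of ten; this step is among those counted and lies inside that span. Given a further step of the class, its reaction energy at B3LYP/def2-SVP plus 5.4 kcal/mol stands for the one at B3LYP-D3(BJ)/def2-SVP, allowing 1.6 kcal/mol, as far as that span reaches from the median; what the margin covers is the shift's spread among the counted steps, not the error of either level. Worked on this step, 25.8 kcal/mol plus 5.4 kcal/mol makes 31.2 kcal/mol: the value at B3LYP-D3(BJ)/def2-SVP, to the tenth.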